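In `CC(=O)OC[C:3]1=[CH:9][CH:6]=[CH:5][S:4][C:1]1(C)C` the sulfur S4 is bonded to C5 and to C1, a saturated ring carbon that carries two methyl groups. The ring neighbour of C1 on the other side is C3, which bears a methylene group with an acetate ester on it. C5, C6 and C9 each bear one hydrogen, and the bonds C3-C9 and C6-C5 are drawn double. The step is drawn as `CC(=O)OC[C:3]1=[CH:9][CH:6]=[CH:5][S:4][C:1]1(C)C>>CC(=O)OC[C:3](/[CH:9]=[CH:6]\[CH:5]=[S:4])=[C:1](C)C`. The step drawn here, read from left to right, is a six-electron ring opening of a 2H-thiopyran, in which the bond from sulfur to the saturated ring carbon breaks, to an open-chain thiocarbonyl compound with a cis middle double bond. S4-C1 breaks. As drawn, S4-C5, C1-C3 and C9-C6 each rise to a double bond, while C3-C9 and C6-C5 each drop to a single bond.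

From these structures the forecaster reasoned that the thiocarbonyl end would be a poor sink for the electrons compared with a carbonyl, so that the open form should lie above the closed ring. A ring opening that costs energy should have its transition state displaced toward the product, so a late transition state was expected. The forecaster assumed a concerted change with a single continuous descent on each side of the saddle, and it judged that the path would run in one stage. A weak carbon-sulfur bond and the methyl groups on C1 should ease the break, while the poor thiocarbonyl end should make it harder, and the forecaster judged the barrier from that balance.

By bond order is meant the Wiberg bond order in the IAO basis, by charge the IAO charge. The setting, unless another is named: electronic energy, B3LYP-D3(BJ)/def2-SVP, the gas phase, with a barrier measured from the minimum at the reactant end of the path. For the bond S4-C1, once 4% of the stretch of the path in which the bonds change lies behind, the electronic energy at B3LYP-D3(BJ)/def2-SVP in the gas phase has come to 6.8 kcal/mol above the minimum at the reactant end of the path; S4-C1 measures 1.99 Å (bond order 0.88). Where does the transition state lie? The transition state is reached at 68% of the stretch of the path in which the bonds change. How high does that saddle stand? The calculation gives a 30.7 kcal/mol barrier at ωB97M-V/def2-TZVP//B3LYP-D3(BJ)/def2-SVP in the gas phase, in electronic energy, above the minimum at the reactant end of the path. The path's own energies give a 22.3 kcal/mol barrier at B3LYP-D3(BJ)/def2-SVP in the gas phase, in electronic energy, above the minimum at the reactant end of the path. The blind forecast of 28.0 kcal/mol for the barrier in electronic energy above the minimum at the reactant end of the path at B3LYP-D3(BJ)/def2-SVP in the gas phase lies 5.7 kcal/mol over the calculated value. And where on the path does S4-C1 pass the midpoint of its change? S4-C1 reaches half of its change at 48% of the stretch of the path in which the bonds change. As to the position of the saddle, the blind forecast that the transition state would be late holds: at the transition state the breaking bond stands at 76% of its change in bond order; under 40% counts as early and over 60% as late, so it is late; the per cent of the stretch measures something else, the place on the way. Concerning the shape of the profile, the blind forecast that the path would run in one stage holds: the path runs in one stage. Beyond the saddle, S4-C1 is again the bond to look at, and once 99% of the stretch of the path in which the bonds change lies behind, the electronic energy at B3LYP-D3(BJ)/def2-SVP in the gas phase has come to 21.0 kcal/mol above the minimum at the reactant end of the path; S4-C1 measures 2.97 Å (bond order 0.08). At 99% of that stretch the path is not yet at its end: the energy there lies 2.0 kcal/mol above the minimum at the product end of the path. The step has a reaction energy of 19.0 kcal/mol at B3LYP-D3(BJ)/def2-SVP in the gas phase, in electronic energy, between the minima at the two ends of the path.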